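`[Pd+:5](<-[P:2](C)(C)c1ccccc1)([c:4]1c2ncn(c2nc(N)n1)Cc1cc(ccc1OC)OC)<-[OH:3][B-:1]1(OCCO1)[c:6]1ccc(cc1)F`

I see two aryl groups. The purine ring sits on Pd5 through C4, and the ring bearing fluorine sits on B1 through C6. I write the step out.

`[Pd+:5](<-[P:2](C)(C)c1ccccc1)([c:4]1c2ncn(c2nc(N)n1)Cc1cc(ccc1OC)OC)<-[OH:3][B-:1]1(OCCO1)[c:6]1ccc(cc1)F>>[Pd:5]([c:6]1ccc(cc1)F)([c:4]1nc(nc2n(Cc3cc(OC)ccc3OC)cnc21)N)(<-[P:2](c1ccccc1)(C)C)<-[OH:3][B:1]1OCCO1`

The drawing shows a transmetalation from boron to palladium. C6 leaves B1 for Pd5. Behind both energies and geometries stands a neural network potential, OrbMol v2. The phosphine is dimethylphenylphosphine, bound through P2. C6 already touches Pd5 at the start, though the drawing shows no bond between the two. O3 links Pd5 to B1. B1 also holds the oxygens of a five-membered ring. Pd5 carries the plus charge and B1 the minus charge.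

The forecaster saw a cationic palladium held by the purine carbon C4, by the phosphine through P2 and by O3, with C6 weakly filling the site opposite P2. The forecaster reasoned that the anionic, four-coordinate boron left its aryl group electron-rich and ready to move, that the electron-poor metal would pull hard on that ring, and that the fluorine para to C6 would take little away. The path was pictured through a compact four-membered ring of palladium, O3, B1 and C6, with little reorganisation needed, as C6 already touched the metal. Boron stood to gain as well, becoming a neutral three-coordinate centre stabilised by its ring oxygens while O3 stayed bound. Against this the forecaster set the entry of C6 opposite a strongly donating phosphine and the strain of the small ring. Charge neutralising in the gas phase tipped the balance, and the forecaster settled on a modest barrier, below those of neutral boron partners. The top was imagined as a fairly early, carbon-bridged saddle point, with the aryl ring bridging, the new bond already near its final length and the old one only stretched.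

Now I open the calculation. The potential was built to copy ωB97M-V/def2-TZVPD. I take the energy first. Barriers count from the first minimum, in gas-phase electronic energy. The step costs a climb of 11.8 kcal/mol to the saddle point. The path was followed from one starting conformer. The forecast of 10.0 kcal/mol for the barrier came out 1.8 kcal/mol too low. The end lies at -0.8 kcal/mol against the start, which counts as level.

Now I follow the ring as it moves. Pd5-C6 moves from 2.31 Å at the outset to 2.14 Å at the top and to 2.05 Å at the finish. The guess for the forming bond at the saddle point, 2.20 Å, came out 0.06 Å too long. C6-B1 goes from 1.64 Å at the outset to 2.01 Å at the top. For the breaking bond at the transition state the guess was 1.90 Å, 0.11 Å too short.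

What do the other atoms do? Pd5-C4 is 1.96 Å at the outset, 1.96 Å at the top and 1.95 Å at the finish. Pd5-P2 is 2.23 Å at the outset, 2.29 Å at the top and 2.34 Å at the finish. The total of the angles between the oxygens at B1 goes from 325° at the outset to 342° at the top and to 360° at the finish. I look at the shape around the metal. At the top the four atoms on Pd5 pair off, C6 across from P2 and O3 across from C4. The angle C4-Pd5-O3 moves from 176° through 171° at the top to 177°. The angle C6-Pd5-O3 reads 81° at the top, against 70° at the outset and 94° at the finish. No further arrangement of the groups round palladium was computed.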